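Student: How close can somebody come to the ring closure of `CC(C)(C)/C=[O+]\[O-]` from the drawing alone, and where does the calculation land?

Start with what the forecaster could see. It had the two structures, the list of bonds that change, and the name of the method and the medium. It had no energy, no distance and no charge from the calculation. The whole step is `CC(C)(C)/[CH:2]=[O+:9]\[O-:7]>>CC(C)(C)[CH:2]1[O:7][O:9]1`. In the drawing of the reactant a tert-butyl group sits on C2, C2 is doubly bonded to O9, and O9 carries the terminal oxygen O7. O9 is drawn with a positive formal charge and O7 with a negative one. In the product `CC(C)(C)[CH:2]1[O:7][O:9]1` these three atoms make a three-membered ring. C2-O7 forms. C2-O9 drops to a single bond. No bond on the list breaks.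

Now the reasoning. The forecaster pictured O7 swinging toward C2 while the open chain of three atoms reorganised into a ring of single bonds. The forecaster reasoned that the tert-butyl group lies on the same side as O7 and would press on it in the open form. That pressure was expected to lift the reactant in energy, and the motion of O7 toward C2 was expected to cost less as a result. The forecaster argued that the alkyl group would also push electron density toward the carbon end, which it thought would weaken the hold of the open form. It concluded that the barrier should lie somewhat below that of the unsubstituted parent. For the geometry, the forecaster thought the saddle point would come where O7 has begun to bend C2 out of its flat arrangement but the new bond should still be long. Between the open-chain separation and the length of a finished single bond, the forecaster judged that this length would place the transition state midway along the path.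

Then the calculation, beginning with geometry. The optimised saddle point has a C2-O7 distance of 2.01 Å at the transition state, and at the far side the ring shows a C2-O7 distance of 1.39 Å at the product end of the path. On that saddle-point distance, the blind forecast of 1.95 Å for C2-O7 at the transition state was 0.06 Å too short, which counts as a hit.

How far has the bonding itself come? A convention is needed: charges are IAO charges and bond orders are Wiberg bond orders in the IAO basis, at B3LYP-D3(BJ)/def2-SVP. The new contact carries a bond order of 0.40 for C2-O7 at the transition state, beside a bond order of 1.38 for C2-O9. Expressed as progress, C2-O7 stands at 10% of its change in bond order. The carbon atom goes from C2 with a charge of 0.15 e at the reactant end of the path to C2 with a charge of 0.30 e at the transition state. As for the path, the path runs in one stage. The blind forecast that the transition state would be central does not hold: this is an early transition state.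

Energies come next, and they too need a convention: what follows is electronic energy at M06-2X/def2-TZVP on geometries from B3LYP-D3(BJ)/def2-SVP in the gas phase wherever nothing else is named, with each barrier counted from the minimum at the reactant end of the path. The ring closure ends with a reaction energy in electronic energy between the minima at the two ends of the path at M06-2X/def2-TZVP//B3LYP-D3(BJ)/def2-SVP in the gas phase that comes to -29.0 kcal/mol. The other functional on the same geometries returns a barrier of 21.3 kcal/mol in electronic energy above the minimum at the reactant end of the path at ωB97M-V/def2-TZVP//B3LYP-D3(BJ)/def2-SVP in the gas phase. The climb to the saddle point comes out as a barrier of 23.8 kcal/mol in electronic energy above the minimum at the reactant end of the path at M06-2X/def2-TZVP//B3LYP-D3(BJ)/def2-SVP in the gas phase. Set against this number, the blind forecast of 18.0 kcal/mol for the barrier in electronic energy above the minimum at the reactant end of the path at M06-2X/def2-TZVP//B3LYP-D3(BJ)/def2-SVP in the gas phase was 5.8 kcal/mol too low.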